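Question: for the rearrangement `C[O:4][C:2]1(O)C[N:9]=[C:3]1N>>C[O:4][C:3]1(N)[N:9]2C[C:2]21O`, how high is the barrier, and what does each level of theory make of it on the same set of optimised structures?

Answer. Start with the reactant `C[O:4][C:2]1(O)C[N:9]=[C:3]1N` as drawn. It is a four-membered ring made of C2, a methylene carbon, N9 and C3. C2 carries two oxygen groups, a hydroxyl group and the methoxy group whose oxygen is O4. C3 is the neighbour of C2 in the ring, carries an amino group, and is doubly bonded to N9. The methoxy oxygen O4 is thus attached to the carbon next to the carbon-nitrogen double bond.

Now compare with the product `C[O:4][C:3]1(N)[N:9]2C[C:2]21O`. The methoxy group has moved from C2 to C3, where it stands beside the amino group. The bond C2-O4 breaks and the bond C3-O4 forms. The place left open on C2 is taken by nitrogen: the bond C2-N9 forms, while C3-N9 drops to a single bond. N9 is then bonded to C2, to C3 and to the methylene carbon, so the product is bicyclic, with two three-membered rings that share the bond between C2 and N9. The hydroxyl group stays on C2 throughout.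

At the saddle point the reacting atoms C2, C3, O4 and N9 form a ring of four atoms. The saddle point and the minima on both sides of it were optimised at B3LYP-D3(BJ)/def2-SVP, and the other levels are single points on those structures.

What remains open is a matter of energy. How high is the climb from the reactant minimum to this saddle point? How much does that figure move from one level to the next? A convention comes before any answer: energies are given in electronic energy at B3LYP-D3(BJ)/def2-SVP in the gas phase, unless something else is named, and a barrier is counted from the minimum at the reactant end of the path.

For the height of the climb, with the saddle point and the minima on both sides kept as optimised at B3LYP-D3(BJ)/def2-SVP, the barrier in electronic energy above the minimum at the reactant end of the path in the gas phase comes to 66.9 kcal/mol at B3LYP-D3(BJ)/def2-SVP, 74.3 kcal/mol at M06-2X/def2-TZVP and 70.9 kcal/mol at ωB97M-V/def2-TZVP.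

Does the product minimum lie above or below the reactant minimum? At the geometry's own level the calculation gives a reaction energy of 29.5 kcal/mol in electronic energy between the minima at the two ends of the path at B3LYP-D3(BJ)/def2-SVP in the gas phase. The next level yields a reaction energy of 24.5 kcal/mol in electronic energy between the minima at the two ends of the path at M06-2X/def2-TZVP//B3LYP-D3(BJ)/def2-SVP in the gas phase. The third yields a reaction energy of 28.2 kcal/mol in electronic energy between the minima at the two ends of the path at ωB97M-V/def2-TZVP//B3LYP-D3(BJ)/def2-SVP in the gas phase.

Now the shifts of the barrier, in the same order of levels. Going from B3LYP-D3(BJ)/def2-SVP to M06-2X/def2-TZVP//B3LYP-D3(BJ)/def2-SVP, in electronic energy in the gas phase, raises the barrier, counted from the minimum at the reactant end of the path, by 7.5 kcal/mol. Going from B3LYP-D3(BJ)/def2-SVP to ωB97M-V/def2-TZVP//B3LYP-D3(BJ)/def2-SVP, in electronic energy in the gas phase, raises the barrier, counted from the minimum at the reactant end of the path, by 4.0 kcal/mol.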